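Let us start with what the forecaster had in front of it: the two structures, the bonds that change, the level and the medium, and not one number from the calculation. We write the step on the board: `CO[C:4](=O)[CH-:2]S(C)(=O)=O.CC[C:8](=[CH2:7])[CH:5]=[O:9]>>CC/[C:8]([CH2:7][C@H:2](S(C)(=O)=O)[C:4](=O)OC)=[CH:5]/[O-:9]`. The step drawn here, read from left to right, is a conjugate addition to an unsaturated carbonyl compound. Partner A is `CO[C:4](=O)[CH-:2]S(C)(=O)=O`, which bears C2 and C4, and partner B is `[CH2:7]=[C:8]([CH:5]=[O:9])CC`, which bears C5, C7, C8 and O9.

Let us read the drawing slowly. C2 bears a formal negative charge, and it is bonded to the ester carbon C4 and to the sulfur of the methylsulfonyl group. In partner B, C7 is a terminal methylene doubly bonded to C8. C8 carries an ethyl group and the aldehyde carbon C5, and C5 is doubly bonded to O9. Reading across the arrow, the new bond C2-C7 forms, C7-C8 drops to a single bond, C8-C5 rises to a double bond and C5-O9 drops to a single bond, and the negative charge is drawn on O9 in the product.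

Now we follow the forecaster. The forecaster reasoned that the ester group and the sulfonyl group would pull charge away from C2 and leave a rather poor nucleophile there. It thought the aldehyde would make a strong acceptor and the terminal methylene would be open to attack. The forecaster argued that the ethyl group on C8 would push the barrier up a little. It concluded that a real barrier would stand above the complex of the two partners, and it committed itself to a single figure. The forecaster reasoned that a weakened nucleophile would shift the transition state somewhat later, and it chose a value for the forming bond on those grounds. It pictured partial pyramidalization at C7 and partial charge transfer to O9, and it concluded that the transition state would be central.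

We turn to the calculation, and we begin with the saddle point itself. It has a single imaginary frequency of 259i cm-1, and the path runs in one stage. The optimised structure has a C2-C7 distance of 2.22 Å at the transition state. The forecast of 2.20 Å for C2-C7 was 0.02 Å too short, which counts as a hit. At the other end of the path the same two atoms stand at a C2-C7 distance of 1.54 Å at the product end of the path.

Next we look at the frontier orbitals of the two partners. Partner A has the HOMO of partner A at -5.7 eV at B3LYP-D3(BJ)/ma-def2-SVP (with p functions on hydrogen) and the LUMO of partner A at 0.3 eV at B3LYP-D3(BJ)/ma-def2-SVP (with p functions on hydrogen). Partner B has the HOMO of partner B at -7.5 eV at B3LYP-D3(BJ)/ma-def2-SVP (with p functions on hydrogen) and the LUMO of partner B at -2.2 eV at B3LYP-D3(BJ)/ma-def2-SVP (with p functions on hydrogen). The gap from the HOMO of partner B to the LUMO of partner A at B3LYP-D3(BJ)/ma-def2-SVP (with p functions on hydrogen), 7.8 eV, is larger than the gap from the HOMO of partner A to the LUMO of partner B at B3LYP-D3(BJ)/ma-def2-SVP (with p functions on hydrogen), 3.5 eV.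

Now come the heights, and we need to fix our convention. Unless something else is named, an energy here is an electronic energy at ωB97M-V/def2-TZVP on geometries from B3LYP-D3(BJ)/ma-def2-SVP (with p functions on hydrogen) in a conductor-like polarizable continuum model of dimethyl sulfoxide, and a barrier is counted from the complex of the two partners; the geometries were optimised in that medium too. What does it cost to bend the partners into their shapes at the saddle point? The electronic distortion energy of partner A at B3LYP-D3(BJ)/ma-def2-SVP (with p functions on hydrogen) in a conductor-like polarizable continuum model of dimethyl sulfoxide, 3.0 kcal/mol, is smaller than that of partner B, 10.9 kcal/mol. Set against that stands an electronic interaction energy of -9.9 kcal/mol between the two distorted partners at the transition state at B3LYP-D3(BJ)/ma-def2-SVP (with p functions on hydrogen) in a conductor-like polarizable continuum model of dimethyl sulfoxide. As for the climb itself, the barrier in electronic energy above the complex of the two partners in a conductor-like polarizable continuum model of dimethyl sulfoxide, always with the saddle point and the minima on both sides as optimised at B3LYP-D3(BJ)/ma-def2-SVP (with p functions on hydrogen), comes to 6.8 kcal/mol at B3LYP-D3(BJ)/ma-def2-SVP (with p functions on hydrogen), 11.9 kcal/mol at M06-2X/def2-TZVP, 7.1 kcal/mol at PBE0-D3(BJ)/def2-TZVP, 12.3 kcal/mol at ωB97X-D/def2-TZVP and 12.5 kcal/mol at ωB97M-V/def2-TZVP. The blind forecast of 13.0 kcal/mol for the barrier in electronic energy above the complex of the two partners at ωB97M-V/def2-TZVP//B3LYP-D3(BJ)/ma-def2-SVP (with p functions on hydrogen) in a conductor-like polarizable continuum model of dimethyl sulfoxide was 0.5 kcal/mol too high, which counts as a hit. The step as a whole comes with a reaction energy in electronic energy between the minima at the two ends of the path at ωB97M-V/def2-TZVP//B3LYP-D3(BJ)/ma-def2-SVP (with p functions on hydrogen) in a conductor-like polarizable continuum model of dimethyl sulfoxide that comes to -8.5 kcal/mol.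

How far has each bond come at the saddle point? By bond order is meant the Wiberg bond order in the IAO basis, by charge the IAO charge, at B3LYP-D3(BJ)/ma-def2-SVP (with p functions on hydrogen). The forming bond shows a C2-C7 bond order of 0.36 at the transition state, and C2-C7 stands at 37% of its change in bond order. Along the chain from C7 to O9 we read a C7-C8 bond order of 1.47, a C8-C5 bond order of 1.26 and a C5-O9 bond order of 1.59. On the other side of C2 stands a C4-C2 bond order of 1.17. C2 itself starts with a charge of -0.70 e on C2 at the reactant end of the path and then carries a charge of -0.55 e on C2 at the transition state. Its partner atom C7 starts with a charge of -0.26 e on C7 at the reactant end of the path and then carries a charge of -0.19 e on C7 at the transition state. Counted over whole molecules, partner A has given up 0.36 e of charge at the transition state, and partner B has taken up 0.36 e of charge at the transition state. That leaves the position of the saddle point along the path: the blind forecast that the transition state would be central does not hold: the transition state is early.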